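`C=C/[CH:5]=[N+:7](\C)[CH2-:1].COC(=O)C[C:4]#[CH:9]>>C=C[C@@H:5]1[N:7](C)[CH2:1][CH:9]=[C:4]1CC(=O)OC`

`C/[N+:7]([CH2-:1])=[CH:5]\C.COC(=O)C[C:4]#[CH:9]>>COC(=O)C[C:4]1=[CH:9][CH2:1][N:7](C)[C@H:5]1C`

The pair shown is made of two reactions of a single class: from left to right as drawn, a 1,3-dipolar cycloaddition of an azomethine ylide to an alkyne each time.

The vinyl member and the methyl member share one alkyne on the left-hand side: C9 is its terminal carbon, and C4 carries a methylene linked to the methyl ester group. Each also has an azomethine ylide on that side, in which N7 bears a methyl group and a formal positive charge, C1 is a methylene end with a formal negative charge, and C5 is double-bonded to N7. On the right-hand side of each stands a single neutral molecule with a five-membered ring made up of N7, C1, C9, C4 and C5. Two bonds are new there: C5-C4 forms and C1-C9 forms. The C5-N7 double bond drops to a single bond, and the C4-C9 triple bond drops to a double bond. The formal charges are gone. The changed group stands on C5, an atom whose bonds change: the vinyl member has a vinyl group there, the methyl member a methyl group. On the left-hand side it is the substituent of the carbon double-bonded to N7; on the right-hand side it stands on the ring carbon between N7 and C4.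

What is compared throughout is the electronic reaction energy in the gas phase; the same structures, those optimised at B3LYP-D3(BJ)/def2-SVP, are used at both levels; two reaction energies within 1.0 kcal/mol of each other are too close to call; otherwise the more negative one is named as the lower; a reaction energy is, for both members, the difference between the separate, relaxed molecules of the two sides, left-hand side subtracted from right-hand side.

The vinyl member's reaction energy at B3LYP-D3(BJ)/def2-SVP amounts to -80.4 kcal/mol, the methyl member's to -91.8 kcal/mol, so that the methyl member lies 11.4 kcal/mol lower.

Taken at ωB97M-V/def2-TZVP, the reaction energy is -85.6 kcal/mol in the vinyl member's case and -94.0 kcal/mol in the methyl member's; the two differ by 8.4 kcal/mol, with the methyl member the lower.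

Run the methyl member's reaction forwards and the vinyl member's backwards, on paper: the energy of that exchange is the methyl member's reaction energy less the vinyl member's.

On going from B3LYP-D3(BJ)/def2-SVP to ωB97M-V/def2-TZVP the reaction energy of the vinyl member shifts by -5.2 kcal/mol, the one of the methyl member by -2.2 kcal/mol; that takes the difference from -11.4 kcal/mol to -8.4 kcal/mol: a change of 3.0 kcal/mol.

For this class the count runs over 545 pairs, which draw on 374 reactions: one reaction energy shifts by 3.6 kcal/mol and a pair's difference by 0.8 kcal/mol (median sizes); in eight pairs out of ten the difference changes by 1.9 kcal/mol at most; ranking is possible at B3LYP-D3(BJ)/def2-SVP for 468 pairs: at ωB97M-V/def2-TZVP the ranking comes out the same in 447, opposite in none, too close to call in 21; this pair is part of that count.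

For one more pair from the class, the difference at ωB97M-V/def2-TZVP can be put equal to the one at B3LYP-D3(BJ)/def2-SVP, a rule that is off by 1.9 kcal/mol or less eight times out of ten; the lower member stays the lower in 447 of 468 pairs that can be ranked; for a single reaction energy the median shift is 3.6 kcal/mol, two times the difference's 0.8 kcal/mol or more; the counts compare one setting with the other and give no verdict on either level.

This pair's own difference changes by 3.0 kcal/mol between the two settings, outside the rule's 1.9 kcal/mol; the ranking is the same both times: the methyl member lies lower at B3LYP-D3(BJ)/def2-SVP and at ωB97M-V/def2-TZVP.

How often such an estimate holds was counted on some computed cases of the class; for further cases it may hold less often.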